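`C[O:7][C:5][CH2:1]C1OCCO1`

H1-C5 has to be made and H1-C1 has to be broken in `C[O:7][C:5][CH2:1]C1OCCO1>>C[O:7]/[CH:5]=[CH:1]\C1OCCO1`. As drawn, from left to right, this step is a 1,2-shift of hydrogen in a singlet carbene.

What is the reactant? It is `C[O:7][C:5][CH2:1]C1OCCO1`, an open-chain carbene with a ring at one end. The carbene carbon is C5, and as drawn it has two bonded neighbours, O7 and C1, and carries no hydrogen. O7 bears a methyl group, and this makes the carbene a methoxy carbene.

What sits at C1? This carbon carries two hydrogens, H1 and an unlabelled one, and it is bonded to C5 and to a carbon of a five-membered ring. The ring holds three carbons and two oxygens. The ring carbon attached to C1 stands between the two oxygens and is bonded to both, and the other two ring carbons form a two-carbon bridge between those oxygens. C1 is thus a methylene link between the carbene carbon and the ring.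

Between which atoms does the hydrogen pass? H1 starts on C1 and ends on C5, and these two atoms are the neighbours joined by C1-C5. O7-C5 is drawn as a single bond on both sides, and no bond of the ring forms or breaks.

What is new in the product? The product is `C[O:7]/[CH:5]=[CH:1]\C1OCCO1`. C1-C5 rises to a double bond. C5 now bears the former H1 and O7, C1 bears its remaining hydrogen and the ring, and the methoxy group and the ring are drawn cis across the double bond.

The geometries come from B3LYP-D3(BJ)/def2-SVP; the barriers, electronic energies in the gas phase, count from the reactant at its lowest located minimum.

26.6 kcal/mol at B3LYP-D3(BJ)/def2-SVP, 26.9 kcal/mol at B3LYP-D3(BJ)/def2-TZVP: this step's barrier moves by +0.3 kcal/mol between the two.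

The class's own record, 117 steps computed alike: a median move of +1.0 kcal/mol, eight of ten from +0.3 kcal/mol to +1.8 kcal/mol: this step lies at the lower edge of that span.

In eight of ten or more of these steps the class's median, added to the barrier at B3LYP-D3(BJ)/def2-SVP, gave the barrier at B3LYP-D3(BJ)/def2-TZVP to within 0.8 kcal/mol: on a next step of the class computed alike allow for that much.

This step's own sum, 27.6 kcal/mol, misses its barrier at B3LYP-D3(BJ)/def2-TZVP by 0.7 kcal/mol: within the allowance; without the median added the miss is 0.3 kcal/mol; this step is one of the 117 steps counted.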